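I start with what is drawn: `C[N-:8][N+:9]#[C:7]C(F)(F)F.C[C:4](C)=[CH:3][N+](=O)[O-]>>C[N:8]1[N:9]=[C:7](C(F)(F)F)[C:4](C)(C)[C@H:3]1[N+](=O)[O-]`. C7 carries a trifluoromethyl group. N8 carries a methyl group, and N9 stands between N8 and C7. On the other partner, C4 carries two methyl groups. C3 carries the nitro group and one hydrogen. I read two new bonds off the drawing: C7-C4 forms and N8-C3 forms. C4-C3 drops to a single bond, and C7-N9 drops from a triple to a double bond. The product holds a five-membered ring.

As drawn, from left to right, this step is a 1,3-dipolar cycloaddition of a nitrile imine to an alkene.

Before any number, I go through what a forecaster expected from these structures. The forecaster reasoned that the nitro group left the alkene strongly electron-poor. It reasoned that the trifluoromethyl group lowered the frontier orbitals of the dipole as well. The forecaster concluded that the orbital match would be only moderate. The forecaster expected the two methyl groups on C4 to raise the barrier somewhat. It thought that the easy bending of the dipole would partly offset these penalties.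

For the reaction energy, the forecaster reasoned that two pi bonds traded for two new sigma bonds should make the step strongly exothermic. It expected relief of the charge-separated dipole to add to that. It expected the two methyl groups on C4 and the lost conjugation of the nitro group to trim the gain slightly.

Now I need energies. Unless something else is named, an energy here is an electronic energy at ωB97M-V/def2-TZVP on geometries from B3LYP-D3(BJ)/def2-SVP in the gas phase and a barrier is counted from the separated molecules. I begin with the bare electronic energy, and the calculation finds a barrier that comes to 4.7 kcal/mol above the separated molecules, in electronic energy at ωB97M-V/def2-TZVP//B3LYP-D3(BJ)/def2-SVP in the gas phase. The blind forecast of 13.0 kcal/mol for the barrier in electronic energy above the separated molecules at ωB97M-V/def2-TZVP//B3LYP-D3(BJ)/def2-SVP in the gas phase proved 8.3 kcal/mol too high.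

I take the kinds of energy one at a time. Next comes zero-point energy, with a barrier that comes to 5.8 kcal/mol above the separated molecules, in electronic energy with zero-point energy at ωB97M-V/def2-TZVP//B3LYP-D3(BJ)/def2-SVP in the gas phase. Enthalpy brings me to a barrier that comes to 5.2 kcal/mol above the separated molecules, in enthalpy at ωB97M-V/def2-TZVP//B3LYP-D3(BJ)/def2-SVP in the gas phase.

The free energy of activation is the difference in Gibbs free energy between the transition state and the reactants, at a stated temperature and standard state.

The harmonic treatment gives a barrier that comes to 20.8 kcal/mol above the separated molecules, in free energy (harmonic, 1 atm) at ωB97M-V/def2-TZVP//B3LYP-D3(BJ)/def2-SVP in the gas phase. Low modes are my next switch. Their treatment gives a barrier that comes to 20.5 kcal/mol above the separated molecules, in free energy (low modes after Grimme, 1 atm) at ωB97M-V/def2-TZVP//B3LYP-D3(BJ)/def2-SVP in the gas phase. The standard state is the last switch. The harmonic treatment then has a barrier that comes to 18.9 kcal/mol above the separated molecules, in free energy (harmonic, 1 M) at ωB97M-V/def2-TZVP//B3LYP-D3(BJ)/def2-SVP in the gas phase. The low-mode treatment then has a barrier that comes to 18.6 kcal/mol above the separated molecules, in free energy (low modes after Grimme, 1 M) at ωB97M-V/def2-TZVP//B3LYP-D3(BJ)/def2-SVP in the gas phase.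

Now the end of the step. The path has a reaction energy that comes to -67.4 kcal/mol between the minima at the two ends of the path, in electronic energy at ωB97M-V/def2-TZVP//B3LYP-D3(BJ)/def2-SVP in the gas phase. It also has a reaction energy that comes to -59.0 kcal/mol between the minima at the two ends of the path, in electronic energy at B3LYP-D3(BJ)/def2-SVP in the gas phase. The calculation gives a reaction energy that comes to -74.4 kcal/mol between the separate, relaxed molecules of the two sides, in electronic energy at ωB97M-V/def2-TZVP//B3LYP-D3(BJ)/def2-SVP in the gas phase. The blind forecast of -46.0 kcal/mol for the reaction energy in electronic energy between the separate, relaxed molecules of the two sides at ωB97M-V/def2-TZVP//B3LYP-D3(BJ)/def2-SVP in the gas phase proved 28.4 kcal/mol too high.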